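`Clc1cccc(-[n:4]2[n:9][cH:2][n:8][n:6]2)c1`

Two bonds have to break, C2-N8 and N4-N6, and no bond is drawn as forming. Do not take that on trust; check it against the drawn reaction: `Clc1cccc(-[n:4]2[n:9][cH:2][n:8][n:6]2)c1>>Clc1cccc([N-:4][N+:9]#[CH:2])c1.[N:8]#[N:6]`. The reactant, `Clc1cccc(-[n:4]2[n:9][cH:2][n:8][n:6]2)c1`, carries a five-membered ring of four nitrogens and one carbon, joined to a chlorinated benzene ring. Walk round the ring by its labels: N4 holds the benzene ring, N9 joins N4 to C2, C2 bears the hydrogen, N8 joins C2 to N6, and N6 is bonded back to N4. Cut C2-N8 and N4-N6 and the ring comes apart in two parts: N6 and N8 leave as `N#N`, with a triple bond between them, while N4, N9 and C2 stay attached to the benzene ring as the open chain of `[CH:2]#[N+:9][N-:4]c1cccc(Cl)c1`. In that chain N4 bears the negative formal charge, N9 the positive one, and N9 is triple-bonded to C2. As drawn, from left to right, this step is a loss of dinitrogen from a 2-substituted tetrazole to a nitrile imine.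

So much for the drawing. Every claim from here on belongs to the calculation, and it comes with terms of its own. Here the level is B3LYP-D3(BJ)/def2-SVP in the gas phase, energies are told in electronic energy and a barrier is measured from the minimum at the reactant end of the path, save where something else is named. Bond orders are Wiberg bond orders in the IAO basis.

Now the atoms themselves: how far apart do N4 and N6 stand, and C2 and N8, at a point on the path? 26% of the way along the stretch of the path in which the bonds change, the electronic energy at B3LYP-D3(BJ)/def2-SVP in the gas phase lies 26.3 kcal/mol above the minimum at the reactant end of the path; C2-N8 measures 1.38 Å (bond order 1.18), N4-N6 measures 1.86 Å (0.69). Do C2-N8 and N4-N6 give way together, or one after the other? Along the path C2-N8 lags behind N4-N6. A claim like that wants numbers: N4-N6 has made half of its change by 30% of the stretch of the path in which the bonds change, and C2-N8 has made half of its change by 62% of that stretch.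

Next comes the summit of the path, and it gets the same scrutiny. Where does the transition state lie? The transition state lies at 67% of that stretch. How high is it? The path has a barrier of 39.8 kcal/mol above the minimum at the reactant end of the path, in electronic energy at B3LYP-D3(BJ)/def2-SVP in the gas phase. The calculation also returns a barrier of 47.4 kcal/mol above the minimum at the reactant end of the path, in electronic energy at ωB97M-V/def2-TZVP//B3LYP-D3(BJ)/def2-SVP in the gas phase. Is that saddle point early or late by its bonds? At the transition state the two breaking bonds stand, on average, at 70% of their change in bond order; under 40% counts as early and over 60% as late, so it is late; the per cent of the stretch measures something else, the place on the way.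

Then look once more at C2-N8 and N4-N6: what is left of them? 74% of the way along the stretch of the path in which the bonds change, the electronic energy at B3LYP-D3(BJ)/def2-SVP in the gas phase lies 38.4 kcal/mol above the minimum at the reactant end of the path; C2-N8 measures 1.92 Å (bond order 0.37), N4-N6 measures 2.33 Å (0.19). The point at 74% of that stretch is not the path's end: its energy stands 20.3 kcal/mol above the minimum at the product end of the path. The step as a whole carries a reaction energy that comes to 18.1 kcal/mol between the minima at the two ends of the path, in electronic energy at B3LYP-D3(BJ)/def2-SVP in the gas phase.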